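Here are the structures: `CO/[CH:1]=[CH:4]\[CH:5]=[CH2:3].FC[CH:9]=[O:7]>>CO[C@@H:1]1[CH:4]=[CH:5][CH2:3][C@@H:9](CF)[O:7]1`.

The forecaster's first thought was that the methoxy group on C1 should push electron density into the diene and make C3 the most nucleophilic carbon. The fluoromethyl group should likewise draw density out of the carbonyl and make C9 the more electrophilic end of the dienophile. The forecaster concluded that these two good ends should pair up strongly. C3-C9 should therefore be well advanced at the transition state. C1-O7 was expected to lag far behind, since the carbonyl oxygen should be only weakly nucleophilic toward C1. C1 could meanwhile carry positive character next to the methoxy oxygen. A short C3-C9 distance and a much longer C1-O7 separation were expected.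

What should the transition state look like as a whole? The forecaster judged that one advanced bond and one hardly begun should average out to a central transition state.

And how high should the barrier be? The forecaster reasoned that an uncatalyzed addition to an aldehyde should have a moderate electronic barrier. It reasoned that bringing two molecules together should add a large entropy term to the free energy.

Now to the calculation, starting again from the drawing. The step drawn here, read from left to right, is a hetero-Diels-Alder reaction of a diene with a heterodienophile. Partner A is `[CH2:3]=[CH:5]/[CH:4]=[CH:1]\OC`, which bears C1, C3, C4 and C5, and partner B is `[O:7]=[CH:9]CF`, which bears O7 and C9. C3-C9 and C1-O7 form, so a six-membered ring closes. In the drawing, C5-C4 rises to a double bond, while C3-C5, C4-C1 and C9-O7 drop to single bonds.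

Is there one saddle point between the two ends? The path has a single stage. The optimised transition state has a single imaginary frequency of 516i cm-1. Its reacting atoms form a ring of six atoms, and its shape is endo.

What are the distances across that ring? On the carbon side, the structure has C3-C9 measuring 2.01 Å at the transition state. The forecast of 2.05 Å for C3-C9 proved 0.04 Å too long, which counts as a hit. On the oxygen side, the same structure has C1-O7 measuring 2.13 Å. The forecast of 2.50 Å for C1-O7 proved 0.37 Å too long. As a yardstick, the path ends with C3-C9 measuring 1.54 Å at the product end of the path and C1-O7 measuring 1.41 Å.

How far have the bonds come at the saddle point? By bond order is meant the Wiberg bond order in the IAO basis, by charge the IAO charge, at B3LYP-D3(BJ)/def2-SVP. The structure shows a bond order of 0.49 for C3-C9 at the transition state and a bond order of 0.26 for C1-O7. C3-C9 stands at 50% of its change in bond order, and C1-O7 stands at 28% of its change in bond order. The two forming bonds have made 39% of their change in bond order on average. Alongside this the calculation has a synchronicity of 0.72 at the transition state. As to the look of the transition state, the blind forecast that the transition state would be central does not hold: the transition state is early.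

What does the motion across the saddle point involve? Of the stretching of the two forming bonds in the imaginary mode, C3-C9 makes up 71%. The neighbouring bonds of the ring stand at a bond order of 1.46 for C5-C4 at the transition state, a bond order of 1.37 for C3-C5 and a bond order of 1.36 for C4-C1. The carbonyl unit shows a bond order of 1.42 for C9-O7.

Does charge pass between the two molecules on the way up? Partner A has given up 0.29 e of charge at the transition state, and partner B has taken up 0.29 e of charge at the transition state.

Energies come next, beginning with the orbitals. Unless the sentence names something else, read every energy as free energy (low modes after Grimme, 1 atm) at ωB97X-D/def2-SVP on geometries from B3LYP-D3(BJ)/def2-SVP in the gas phase and every barrier as measured from the separated molecules. The frontier levels that face each other include the HOMO of partner A at -5.6 eV at B3LYP-D3(BJ)/def2-SVP and the LUMO of partner B at -1.3 eV at B3LYP-D3(BJ)/def2-SVP. The gap from the HOMO of partner B to the LUMO of partner A at B3LYP-D3(BJ)/def2-SVP, 6.9 eV, is larger than the gap from the HOMO of partner A to the LUMO of partner B at B3LYP-D3(BJ)/def2-SVP, 4.2 eV.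

What does it cost to bring each molecule into its saddle-point shape, and what comes back? The electronic distortion energy of partner A at B3LYP-D3(BJ)/def2-SVP in the gas phase, 27.4 kcal/mol, is larger than that of partner B, 15.8 kcal/mol. Against this stands an electronic interaction energy of -31.8 kcal/mol between the two distorted partners at the transition state at B3LYP-D3(BJ)/def2-SVP in the gas phase. The 27.4 kcal/mol of electronic energy to distort partner A, the 15.8 kcal/mol of electronic energy to distort partner B and the electronic interaction energy of -31.8 kcal/mol between them add up to the barrier of 11.4 kcal/mol in electronic energy above the separated molecules at B3LYP-D3(BJ)/def2-SVP in the gas phase.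

Does a surrounding medium change the picture? At B3LYP-D3(BJ)/def2-SVP, in electronic energy, the SMD (solvation model based on density) continuum model of toluene in place of the gas phase raises the barrier, counted from the separated molecules, by 1.2 kcal/mol. At B3LYP-D3(BJ)/def2-SVP, in electronic energy, the SMD (solvation model based on density) continuum model of acetonitrile in place of the gas phase raises the barrier, counted from the separated molecules, by 2.3 kcal/mol.

What does the whole step deliver from start to finish? The calculation has a -19.2 kcal/mol reaction energy at ωB97X-D/def2-SVP//B3LYP-D3(BJ)/def2-SVP in the gas phase, in free energy (low modes after Grimme, 1 atm), between the separate, relaxed molecules of the two sides.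

That leaves the climb itself, the last of the three questions. Level after level on the same structures (the saddle point and the minima on both sides, from B3LYP-D3(BJ)/def2-SVP), the barrier in free energy (low modes after Grimme, 1 atm) above the separated molecules in the gas phase reads 28.4 kcal/mol at B3LYP-D3(BJ)/def2-SVP, 26.5 kcal/mol at PBE0-D3(BJ)/def2-SVP, 31.0 kcal/mol at PBE0-D3(BJ)/def2-TZVP, 34.8 kcal/mol at ωB97M-V/def2-TZVP and 31.7 kcal/mol at ωB97X-D/def2-SVP. The blind forecast of 28.0 kcal/mol for the barrier in free energy (low modes after Grimme, 1 atm) above the separated molecules at ωB97X-D/def2-SVP//B3LYP-D3(BJ)/def2-SVP in the gas phase proved 3.7 kcal/mol too low.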